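Student: How close can somebody come to the transition state of this dihydrogen loss from the drawn structures alone?

Let me begin with what the forecaster could see, and what not. It had the reactant `C=C(C)N(N)[CH:5](C)[OH:9]` and the two products, `C=C(C)N(N)[C:5](C)=[O:9]` and `[H][H]`. It also had the list of bonds that change, the level of theory and the medium. It had no energy, no optimised geometry, no charge and no bond order. Everything else had to come from looking at the atoms.

What the drawing shows is quickly told. C5 carries a methyl group, the hydrogen H5, the hydroxyl oxygen O9 and a nitrogen. That nitrogen bears an amino group and an isopropenyl group. O9 carries H9. In the step, C5-H5 breaks, O9-H9 breaks, and H9-H5 forms. C5-O9 rises to a double bond. The four reacting atoms, H9, O9, C5 and H5, have to close a ring of four atoms at the transition state.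

From there the forecaster reasoned as follows. It pictured H5 leaving C5 like a hydride and H9 leaving O9 like a proton. The forecaster thought that three changing bonds sharing so small a ring would overlap poorly, so that the step should be very costly. It reasoned that the lone pair on the nitrogen could support positive character building up on C5, and that the methyl group would help in the same direction. The barrier was therefore expected to lie below that of a simple alcohol. It was still expected to stand above that of any ordinary polar step. The forecaster assumed that the transition state would already carry much of the carbonyl character, and so it expected a late one. As for the lengths, it expected C5-H5 to be well stretched. It expected O9-H9 to be lengthened too but by a smaller amount, since it pictured the proton staying close to oxygen while the hydride was on its way.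

Now to the calculation, beginning with the geometry. The optimised reactant has C5-H5 at 1.10 Å at the reactant end of the path, and the saddle point has C5-H5 at 1.86 Å at the transition state. On this distance, the forecast of 1.55 Å for C5-H5 came out 0.31 Å too short. The hydroxyl bond comes next: the path starts with O9-H9 at 0.97 Å at the reactant end of the path and reaches O9-H9 at 1.16 Å at the transition state. The forecast of 1.30 Å for O9-H9 came out 0.14 Å too long, which counts as a hit. The two hydrogens that are to become the new molecule stand with H9-H5 at 1.19 Å, against H9-H5 at 0.76 Å at the product end of the path.

You will then ask how high the saddle point lies. A word on conventions is needed here: barriers are counted from the minimum at the reactant end of the path; unless something else is named they are given in electronic energy, in the gas phase, at ωB97M-V/def2-TZVP//B3LYP-D3(BJ)/def2-SVP. For this step the computed profile has a barrier in electronic energy above the minimum at the reactant end of the path at ωB97M-V/def2-TZVP//B3LYP-D3(BJ)/def2-SVP in the gas phase that comes to 75.6 kcal/mol. Concerning that height, the blind forecast of 80.0 kcal/mol for the barrier in electronic energy above the minimum at the reactant end of the path at ωB97M-V/def2-TZVP//B3LYP-D3(BJ)/def2-SVP in the gas phase came out 4.4 kcal/mol too high.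

What remains is where on the way from reactant to products the saddle point sits. Lengths of different kinds of bond are awkward to set side by side, and bond orders serve the purpose; charges are IAO charges and bond orders are Wiberg bond orders in the IAO basis, at B3LYP-D3(BJ)/def2-SVP. Bond by bond, C5-H5 has made 76% of its change in bond order at the transition state, while O9-H9 has made 51% of its change in bond order. For the new bond, H9-H5 has made 32% of its change in bond order. Over the whole ring, on average the three forming and breaking bonds stand at 53% of their change in bond order. As to the position of the saddle point, the blind forecast that the transition state would be late does not hold: the saddle point is central.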